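In the step `Clc1ccccc1[C:5]([CH2:8][CH2:4][CH:6]=[CH2:9])=[CH2:3]>>Clc1ccccc1[C:5](=[CH2:8])[CH2:3][CH2:9][CH:6]=[CH2:4]`, which bonds are made and broken, what is the barrier in two kinds of calculation, and what does that say for a next step of the class?

The step drawn here, read from left to right, is a Cope rearrangement.

One bond has to be made, C9-C3, and one has to be broken, C4-C8. C9-C3 forms between two methylene ends, and C4-C8 breaks between two methylene carbons of the chain. Four further bonds change their order. C6-C4 rises to a double bond. C8-C5 rises to a double bond. C9-C6 drops to a single bond. C5-C3 drops to a single bond.

The reactant is an open-chain diene with one aromatic ring on it. C3 is a methylene end, double-bonded to C5. C5 carries an ortho-chlorophenyl group and is joined to the methylene carbon C8. C8 is joined to a second methylene carbon, C4, and C4 is joined to C6. C6 bears one hydrogen and is double-bonded to the methylene end C9. The chlorine stands on the ring carbon next to the one bonded to C5. Of the six reacting atoms, C5 alone bears a group outside the chain. At the saddle point these six atoms form a ring of six atoms, a boat.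

In the product, C5 keeps the ortho-chlorophenyl group and is double-bonded to C8, now a methylene end. C3 and C9 are now joined methylene carbons of the chain, and C6 is double-bonded to C4, now a methylene end. Read without labels, the product is the same molecule as the reactant.

The geometries come from B3LYP-D3(BJ)/def2-SVP; the barriers, electronic energies in the gas phase, count from the reactant at its lowest located minimum.

This step's barrier is 39.3 kcal/mol at B3LYP-D3(BJ)/def2-SVP and 38.7 kcal/mol at B3LYP-D3(BJ)/def2-TZVP: it moves by -0.6 kcal/mol.

Eight of ten of the 506 steps of its class computed alike show a move between -1.0 kcal/mol and +0.7 kcal/mol, with a median of -0.3 kcal/mol: this step lies inside that span.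

A small median move, -0.3 kcal/mol: on a next step of this class computed alike allow for 1.0 kcal/mol around the barrier at B3LYP-D3(BJ)/def2-SVP with the median added: so near the sum came to the barrier at B3LYP-D3(BJ)/def2-TZVP in eight of ten or more of these steps.

Tried on this step: 39.0 kcal/mol expected, 38.7 kcal/mol found at B3LYP-D3(BJ)/def2-TZVP: off by 0.3 kcal/mol, inside the allowance.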